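Which atoms of the two molecules in `CC(=O)[C:4]#[N+:1][O-:8].CCO[C:3]#[CH:9]>>CCO[c:3]1[o:8][n:1][c:4](C(C)=O)[cH:9]1` become bonded to each other, and what does each side of this step contain as drawn? C4, the carbon joined to N1, carries an acetyl group through that group's carbonyl carbon; C3 carries an ethoxy group through the ether oxygen; and C9 carries one hydrogen. The step drawn here, read from left to right, is a 1,3-dipolar cycloaddition of a nitrile oxide to an alkyne. The nitrile oxide `CC(=O)[C:4]#[N+:1][O-:8]` is built on the chain C4, N1, O8: C4-N1 is drawn as a triple bond, N1 bears a formal positive charge, and O8, singly bonded to N1, bears a formal negative charge. The alkyne `[CH:9]#[C:3]OCC` is an ethyl ether of acetylene, with C9 as its terminal carbon and C9-C3 drawn as a triple bond. The product `CCO[c:3]1[cH:9][c:4](C(C)=O)[n:1][o:8]1` is a five-membered ring of O8, N1, C4, C9 and C3, and it carries no formal charges. Two bonds are new on the product side. C4-C9 forms between the carbon of the nitrile oxide and the terminal carbon of the alkyne, and O8-C3 forms between the oxygen of the nitrile oxide and the ether carbon of the alkyne. C4-N1 and C9-C3 are ring bonds on the product side, and neither is a triple bond there. No connection between atoms drawn on the reactant side is gone from the product.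

By reaction energy is meant the difference between the separate, relaxed molecules of the two sides; both levels are run on one set of geometries, from B3LYP-D3(BJ)/def2-SVP; electronic energies in the gas phase are used throughout. From B3LYP/def2-SVP to B3LYP-D3(BJ)/def2-SVP this step's reaction energy goes from -88.6 kcal/mol to -93.2 kcal/mol: the reaction energy shifts by -4.6 kcal/mol. Within the class, over 231 counted steps, shifts run from -8.5 kcal/mol to -5.4 kcal/mol in eight cases of ten, with a median of -7.0 kcal/mol; among those counted, this step lies over that span. Given a further step of the class, take 7.0 kcal/mol off its reaction energy at B3LYP/def2-SVP to estimate the one at B3LYP-D3(BJ)/def2-SVP, usually to within 1.6 kcal/mol (how far that span reaches from its median); such a margin covers the move from one level to the other and says nothing of the error left at the second. Applied to this step, the rule turns -88.6 kcal/mol into -95.6 kcal/mol (less 7.0 kcal/mol); the value computed at B3LYP-D3(BJ)/def2-SVP is -93.2 kcal/mol; the difference, 2.4 kcal/mol, is outside the margin.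

How often such an estimate holds was counted on some computed cases of the class; for further cases it may hold less often.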